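In `Clc1ccc([C:7]#[N+:5][S-:8])cc1.C[C:9](C=O)=[CH2:2]>>C[C@:9]1(C=O)[C:7](c2ccc(Cl)cc2)=[N:5][S:8][CH2:2]1`, which bonds change, how high is the barrier, and how much does that barrier depend on the kind of calculation?

Two bonds have to be made, C7-C9 and S8-C2, and two others lose bond order, C7-N5 and C9-C2. The step drawn here, read from left to right, is a 1,3-dipolar cycloaddition of a nitrile sulfide to an alkene.

Take the two partners in turn. The first molecule, `Clc1ccc([C:7]#[N+:5][S-:8])cc1`, has a chain of three atoms, C7, N5 and S8. C7 is triply bonded to N5, and N5 is singly bonded to S8. As drawn, N5 carries a formal positive charge and S8 a formal negative charge. S8 is the end of the chain and bears no further group, while C7 bears a benzene ring with a chlorine atom in the para position.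

The second molecule, `C[C:9](C=O)=[CH2:2]`, has one carbon-carbon double bond, C9-C2. C2 is a methylene end with two hydrogens, and C9 bears a methyl group and a formyl group.

The pairing of the ends is fixed by the drawing: C7 bonds to C9, the substituted end of the alkene, and S8 bonds to C2, the methylene end. C7-N5, a triple bond in the reactant, is a double bond in the product, and C9-C2 drops to a single bond. The formyl group, the methyl group and the chlorinated ring take part in none of these bond changes.

The product, `C[C@:9]1(C=O)[C:7](c2ccc(Cl)cc2)=[N:5][S:8][CH2:2]1`, holds a new five-membered ring of C9, C7, N5, S8 and C2, and it carries no formal charges. C9 now bears four carbon neighbours and is a stereocentre, drawn with one configuration.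

Both barriers are electronic energies in the gas phase, counted from the separated molecules, on geometries from B3LYP-D3(BJ)/def2-SVP. The barrier of this step: 13.5 kcal/mol at B3LYP/def2-SVP; 2.4 kcal/mol at B3LYP-D3(BJ)/def2-SVP; the move, -11.1 kcal/mol. Eight of ten of the 453 steps of its class computed alike show a move between -11.5 kcal/mol and -7.5 kcal/mol, with a median of -9.6 kcal/mol: this step lies inside that span. What to allow for on a next step of this class computed alike: 2.1 kcal/mol around the barrier at B3LYP/def2-SVP with the class's median added, as in eight of ten or more of these steps. For this step the sum is 3.9 kcal/mol and the barrier at B3LYP-D3(BJ)/def2-SVP 2.4 kcal/mol: 1.5 kcal/mol apart, within the allowance.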